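The groups on and next to the reacting atoms can be read directly from the drawing: `O=c1o[c:2](-c2ccccc2)[cH:4][cH:5][cH:6]1.OC[C:3]#[CH:1]>>O=C1O[C@:2]2(c3ccccc3)[CH:4]=[CH:5][C@H:6]1[CH:1]=[C:3]2CO`. As drawn, from left to right, this step is a Diels-Alder reaction of a 2-pyrone with an alkyne. In the six-membered ring of `O=c1[cH:6][cH:5][cH:4][c:2](-c2ccccc2)o1`, C2 carries the phenyl group and is bonded to the ring oxygen, while C6 carries one hydrogen and is bonded to the carbonyl carbon of the lactone. C4 and C5 lie between these two positions, each with one hydrogen. The other molecule, `[CH:1]#[C:3]CO`, is a terminal alkyne: C1 carries one hydrogen, and C3 carries a hydroxymethyl group. Two bonds form: C6-C1 and C2-C3. Within the former pyrone ring, C5-C4 rises to a double bond, C6-C5 drops to a single bond, and C4-C2 drops to a single bond. C1-C3 drops to a double bond. In the product, `O=C1O[C@:2]2(c3ccccc3)[CH:4]=[CH:5][C@H:6]1[CH:1]=[C:3]2CO`, C2 and C6 are the bridgeheads of a bicyclic lactone, joined by three two-atom bridges: C4 and C5, C3 and C1, and the ring oxygen with the carbonyl carbon. The hydroxymethyl group stands on the alkene carbon bonded to the phenyl-bearing bridgehead. As drawn, both bridgeheads are stereocentres. Each barrier stands above the separated molecules; barriers are told in electronic energy, at B3LYP-D3(BJ)/def2-SVP; every structure stays as optimised in the gas phase; a solvent model changes the energy alone. This step's barrier is 17.9 kcal/mol in the gas phase and 19.4 kcal/mol in a conductor-like polarizable continuum model of acetonitrile: the change of medium shifts the barrier by +1.5 kcal/mol. Across the 389 steps counted in this class, eight of ten shifts lie from +0.4 kcal/mol to +2.2 kcal/mol, around a median of +1.3 kcal/mol; this step belongs to those counted and lies within that span. If a further step of this class is in question, the barrier in the conductor-like model of acetonitrile is estimated as the one in the gas phase plus 1.3 kcal/mol, in most cases within 0.9 kcal/mol (so far does the span reach from its median); the margin takes up the spread of the shift: how near a continuum model comes to a real solvent is another matter; more than half of the median shift is margin here (0.9 kcal/mol of 1.3 kcal/mol): the direction carries to a further step, the size much less so. Carried out on this step, the rule gives 17.9 kcal/mol plus 1.3 kcal/mol, that is 19.2 kcal/mol; the calculation in the conductor-like model of acetonitrile gives 19.4 kcal/mol, and that leaves 0.2 kcal/mol, inside the margin; with nothing added the gap would be 1.5 kcal/mol.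

How often such an estimate holds was counted on some computed cases of the class; for further cases it may hold less often.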